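Let us start with what the forecaster could see, and what not. It saw the drawn structures, the list of bonds that change, and the method. It saw no number of the calculation. You are in the same position for a moment, so look at the reactant `C[C:6]1(C)[C:9](=O)[NH:7][C:4]1=O`. It is a ring of four atoms: C6 carries two methyl groups, C9 and C4 are carbonyl carbons, and N7 sits between them with its hydrogen. What has to happen? C6-C4 breaks and N7-C9 breaks, and no new bond forms. The ring falls into two pieces, `C[C:6](C)=[C:9]=O` and `O=[C:4]=[NH:7]`.

How did the forecast run from there? The forecaster reasoned that two sigma bonds would be traded for cumulated pi bonds, so the step should cost energy overall. It reasoned that the two ring bonds should not stretch to the same degree. The forecaster pictured negative charge building on C6 next to the carbonyl at C9, and it pictured positive charge on C4 supported by the lone pair of N7. Opening at N7-C9 instead was thought to be the poorer choice, since it would put negative charge on nitrogen, which the forecaster mistook for a drawback (next to a carbonyl, nitrogen bears negative charge better than carbon does). The forecaster therefore expected C6-C4 to be the more stretched bond at the saddle point, and it expected N7-C9 to be stretched less. For the barrier, the forecaster argued that a strong carbon-carbon bond would have to give way, and it judged that the good leaving fragments should take something off the cost. From the energy cost overall, the forecaster concluded that the saddle point should lie past the midpoint of the path.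

Now to the calculated geometry, bond by bond. Take the carbon-carbon bond of the ring. The optimised structures have C6-C4 at 1.55 Å at the reactant end of the path and C6-C4 at 1.82 Å at the transition state. For this distance, the forecast of 2.30 Å for C6-C4 came out 0.48 Å too long.

And the bond from nitrogen to the other carbonyl carbon? Here you find N7-C9 at 1.41 Å at the reactant end of the path and N7-C9 at 2.43 Å at the transition state. The forecast of 1.85 Å for N7-C9 came out 0.58 Å too short.

Lengths are one way to look at a bond; the electrons are another. A word on definitions before you read on: charges are IAO charges and bond orders are Wiberg bond orders in the IAO basis. With these, the bond order of N7-C9 at the transition state, 0.09, is smaller than that of C6-C4, 0.52. The two bonds that stay in the fragments are worth a glance as well: the saddle point shows a bond order of 1.27 for C6-C9 at the transition state and a bond order of 1.62 for N7-C4.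

How far along is each breaking bond? By this count, C6-C4 has covered 43% of the way to its product bond order, while N7-C9 has covered 92% of the way to its product bond order. As for the whole course of the step, along the path the bonds change in one stage.

What about the average? In the calculation, the two breaking bonds have made 67% of their change in bond order on average at the transition state. On the position of the saddle point along the path: the blind forecast that the transition state would be late holds: this is a late transition state.

That leaves the energies, and you need a convention for them: unless something else is named, an energy here is an electronic energy at B3LYP-D3(BJ)/def2-SVP in the gas phase, and a barrier is counted from the minimum at the reactant end of the path. The two ends of the path are separated by a reaction energy of 25.1 kcal/mol in electronic energy between the minima at the two ends of the path at B3LYP-D3(BJ)/def2-SVP in the gas phase. How high is the climb out of the ring? The computed profile has a barrier in electronic energy above the minimum at the reactant end of the path at B3LYP-D3(BJ)/def2-SVP in the gas phase that comes to 50.5 kcal/mol. Set against that number, the blind forecast of 50.0 kcal/mol for the barrier in electronic energy above the minimum at the reactant end of the path at B3LYP-D3(BJ)/def2-SVP in the gas phase came out 0.5 kcal/mol too low, which counts as a hit.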